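Which bonds have to break in `C[Si](C)(C)[C:8]1=[C:4](Cl)[C:10](=[O:1])[C:5](=[O:7])[O:9]1>>C[Si](C)(C)[C:8]([C:4](Cl)=[C:10]=[O:1])=[O:9].[C-:5]#[O+:7]`, and what stands on each side of this step?

The two bonds that have to break are O9-C5 and C5-C10, and what has to be made is multiple bonding between atoms that are already joined. The step drawn here, read from left to right, is a loss of carbon monoxide from a furan-2,3-dione to an alpha-oxoketene.

The left side holds one molecule, `C[Si](C)(C)[C:8]1=[C:4](Cl)[C:10](=[O:1])[C:5](=[O:7])[O:9]1`, a five-membered ring with O9 as its one ring oxygen. C5 and C10 are two adjacent carbonyl carbons of that ring, with O7 on C5 and O1 on C10, and C4 and C8 are joined by the ring's carbon-carbon double bond. C8 carries the trimethylsilyl group and C4 carries the chlorine. The right side holds two molecules. Both broken bonds end at C5, and this atom departs with O7 as carbon monoxide, `[C-:5]#[O+:7]`, in which C5-O7 is a triple bond where the ring had a double bond. The other product is the open chain `C[Si](C)(C)[C:8](=[O:9])[C:4](Cl)=[C:10]=[O:1]`. O9 remains on C8, and O9-C8 rises to a double bond, making C8 a carbonyl carbon that bears the silyl group. C4-C8 drops to a single bond. C10-C4 rises to a double bond, and this gives the ketene end of the chain, with C10 between C4 and O1.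

The level is B3LYP-D3(BJ)/def2-SVP in the gas phase, for geometries and harmonic frequencies too; both reaction energies are differences between the separate, relaxed molecules of the two sides, product side less reactant side; the class is one in which one molecule becomes two; free energies are for ideal gases at 298.15 K, each species at 1 atm. This step's reaction energy is 29.2 kcal/mol in electronic energy and 13.4 kcal/mol in free energy: a correction of -15.8 kcal/mol. By itself the entropy term is -13.1 kcal/mol: each of the two products has translation and rotation of its own, where the one reactant had a single share; the remaining -2.7 kcal/mol of the correction comes from zero-point energy and thermal enthalpy. Across all classes, over 8,144 computed steps in which one molecule becomes two (none larger than 24 non-hydrogen atoms), around a median of -15.1 kcal/mol, four in five of the corrections lie from -17.1 kcal/mol to -13.3 kcal/mol; without a class to go by, the estimate is the electronic reaction energy less 15.1 kcal/mol, give or take 2.0 kcal/mol. That margin comes from the steps counted, most of which lose a small molecule, and does not hold for every class: many steps that split a molecule take off about 18 kcal/mol. The 350 steps counted for this class have their median correction at -15.7 kcal/mol, and four in five of the corrections lie between -16.2 kcal/mol and -14.9 kcal/mol; this step lies inside that range. With the class known, take 15.7 kcal/mol off a further step's electronic reaction energy to get the one in free energy, with a margin of 0.8 kcal/mol, that range's farthest reach from its median; it is the correction's spread that the margin measures: how accurate the reaction energy is at this level is another matter. The coarser rule, worked on this step, gives 14.1 kcal/mol where the calculation has 13.4 kcal/mol: 0.7 kcal/mol apart, inside the coarser rule's margin of 2.0 kcal/mol. The class's rule yields 29.2 kcal/mol less 15.7 kcal/mol, that is 13.5 kcal/mol, and leaves 0.1 kcal/mol to the computed 13.4 kcal/mol: inside the class's margin of 0.8 kcal/mol; on this step the class's rule is the closer of the two.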